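`[N-:7]=[N+:5]=[O:1].C/[CH:9]=[CH:8]\CC#N>>C[C@H:9]1[O:1][N:5]=[N:7][C@H:8]1CC#N`

`[N-:7]=[N+:5]=[O:1].C/[CH:9]=[CH:8]\C1OCCO1>>C[C@H:9]1[O:1][N:5]=[N:7][C@H:8]1C1OCCO1`

Read from left to right, both reactions drawn here are of one class: each is a 1,3-dipolar cycloaddition of nitrous oxide to an alkene.

Same in both: nitrous oxide, drawn as the open chain N7, N5, O1, with the positive formal charge on the central N5 and the negative one on N7. The alkene partner always has the double bond C9-C8, a methyl group on C9, and its two substituents drawn cis. Two bonds form: O1-C9 and N7-C8. No bond breaks as drawn. C9-C8 drops to a single bond, and O1-N5 drops to a single bond.

Now the one change. It sits directly on C8, an atom that gains a bond. In the cyanomethyl member, C8 carries a methylene group bearing a cyano group. In the 1,3-dioxolan-2-yl member, C8 carries a saturated ring of three carbons and two oxygens, attached through the ring carbon between the two oxygens.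

Products, both members: a neutral five-membered ring made of O1, N5, N7, C8 and C9, with a double bond between N5 and N7. The methyl group stays on C9, the varied group stays on C8 outside the ring, and both of these carbons are drawn as stereocentres.

The level and the medium stay the same throughout: B3LYP-D3(BJ)/def2-SVP, in the gas phase; each structure is optimised at B3LYP-D3(BJ)/def2-SVP, and the harmonic frequencies are computed on it at the same level; the two barriers have the same kind of zero: the separated molecules; no lower barrier is named where the two lie within 1.0 kcal/mol; for the free energies every molecule counts as an ideal gas at 1 atm and 298.15 K; from two separated molecules a barrier in free energy also counts the free motion that is lost when the two move as one at the saddle point, which the electronic energy leaves out.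

In electronic energy, the cyanomethyl member has a barrier of 22.3 kcal/mol and the 1,3-dioxolan-2-yl member one of 20.8 kcal/mol: the two lie 1.5 kcal/mol apart, and the 1,3-dioxolan-2-yl member has the lower barrier.

In free energy the calculation gives 34.6 kcal/mol for the cyanomethyl member and 33.8 kcal/mol for the 1,3-dioxolan-2-yl member, a gap of 0.8 kcal/mol: too close to call.

The barriers move by +12.3 kcal/mol for the cyanomethyl member and by +13.0 kcal/mol for the 1,3-dioxolan-2-yl member between electronic energy and free energy; the gap, the 1,3-dioxolan-2-yl member's barrier less the cyanomethyl member's, goes from -1.5 kcal/mol to -0.8 kcal/mol: a move of 0.7 kcal/mol.

Among 214 counted pairs that 201 reactions of the class form, a gap moves by 0.3 kcal/mol in the median where a barrier moves by 12.1 kcal/mol (sizes alone), and by 0.7 kcal/mol or less in eight pairs of ten; among the 120 pairs with a called gap in electronic energy the order is the same in free energy for 103, the other way round for none and too close to call for 17; this pair is among those counted.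

Where a further pair of the class comes in, take the gap in electronic energy as the estimate of the gap in free energy, usually to within 0.7 kcal/mol; against a gap's 0.3 kcal/mol, a barrier's own median move is 12.1 kcal/mol: twice as much or more; the 0.7 kcal/mol comes from the spread of the gaps' moves and says nothing of the error of the harmonic treatment.

The gap of this pair moves by 0.7 kcal/mol, which lies within the 0.7 kcal/mol that covers eight cases of ten; and the order that is called in electronic energy cannot be called in free energy.

How often such an estimate holds was counted on some computed cases of the class; for further cases it may hold less often.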